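Question: which bonds change between which labelled atoms when this bridged lactone gives up carbon dioxide, and what sits at the reacting atoms?

Read off the drawing, `COC(=O)[C@:4]12[C@](C)(F)C[C@H:8]([CH:2]=[CH:7]1)[O:9][C:5]2=O>>COC(=O)[C:4]1=[CH:7][CH:2]=[CH:8]C[C@@]1(C)F.O=[C:5]=[O:9]` has a methyl ester group on C4, and next to C4 a carbon that bears a fluorine atom and a methyl group. The step drawn here, read from left to right, is a retro-Diels-Alder loss of carbon dioxide from the bicyclic adduct of a 2-pyrone and an alkene.

The reactant, `COC(=O)[C@:4]12[C@](C)(F)C[C@H:8]([CH:2]=[CH:7]1)[O:9][C:5]2=O`, is a bicycle with C4 and C8 as its bridgeheads, joined by three bridges of two atoms each. One bridge is the double bond between C7 and C2, each of which carries one hydrogen. The second is the lactone unit, in which C5 carries a carbonyl oxygen and is bonded to C4, while O9 is bonded to C8. The third is the fluorine-bearing carbon and a methylene group, and that methylene group is bonded to C8, which also carries one hydrogen.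

One product, `COC(=O)[C:4]1=[CH:7][CH:2]=[CH:8]C[C@@]1(C)F`, is a six-membered carbon ring, and the other, `O=[C:5]=[O:9]`, is carbon dioxide. The carbon of carbon dioxide is C5, and one of its oxygens is O9.

Two bonds break: C4-C5 and C8-O9. C4-C7 rises to a double bond. C2-C8 rises to a double bond. C7-C2 drops to a single bond. O9-C5 rises to a double bond.

Every barrier here is an electronic energy at B3LYP-D3(BJ)/def2-SVP; each barrier stands above the reactant at its lowest located minimum; every structure stays as optimised in the gas phase; a solvent model changes the energy alone. This step's barrier stands at 27.7 kcal/mol in the gas phase and at 26.8 kcal/mol in a conductor-like polarizable continuum model of toluene; the shift with the change of medium is -0.9 kcal/mol. With 400 steps of this class counted, eight of ten shifts lie from -1.2 kcal/mol to -0.3 kcal/mol, around a median of -0.9 kcal/mol; this step, itself counted, lies within that span. For a further step that belongs to this class, the barrier in the gas phase less 0.9 kcal/mol serves as the estimate of the one in the conductor-like model of toluene; the margin that goes with the estimate is 0.6 kcal/mol, the span's greatest distance from the median; such a margin leaves the continuum model's own error aside; at 0.6 kcal/mol the margin is over half of the median's 0.9 kcal/mol: the rule says which way the barrier shifts rather than how far. For the step at hand, 27.7 kcal/mol less 0.9 kcal/mol gives 26.8 kcal/mol, the very value computed in the conductor-like model of toluene, to the tenth; without the 0.9 kcal/mol of the rule the gap is 0.9 kcal/mol.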